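For the step `N[C:6](=[O:7])/[C:3](O)=[CH:8]/O>>N[C:6]1=[C:3](O)[CH:8](O)[O:7]1`, which bonds change between the labelled atoms, and where does its barrier stand among the steps of its class in two kinds of calculation?

In the reactant, an open chain of three carbons, C6 is the carbonyl carbon of a primary amide: it bears the amino group and the carbonyl oxygen O7, and it is joined to C3 by a single bond. C3 bears a hydroxyl group and is joined to C8 by a double bond. C8, the end of the chain, bears a hydroxyl group and a hydrogen. The bonds that change in this step: a carbon-oxygen bond forms, a carbon-carbon single bond becomes a double bond, a carbon-carbon double bond becomes a single bond and a carbon-oxygen double bond becomes a single bond; the members of its class, steps that start from one molecule, drawn from a public data set and recomputed here, share this pattern. The sorting looks at the changing bonds and at which of them share an atom, at nothing beyond in the molecule; the members hold up to 9 non-hydrogen atoms.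

Reactant and product are isomers. The amide oxygen O7 is the atom that reaches C8: C8-O7 forms. C3-C8 drops to a single bond, C6-C3 rises to a double bond, and C6-O7 drops to a single bond. The product `N[C:6]1=[C:3](O)[CH:8](O)[O:7]1` holds a ring of four atoms, C6, C3, C8 and O7, with the carbon-carbon double bond inside the ring. C6 now bears the amino group and the ring oxygen O7, C3 bears its hydroxyl group, and C8 bears O7, a hydroxyl group and a hydrogen.

Barriers from the minimum at the reactant end of the path, in electronic energy, in the gas phase, on geometries optimised at B3LYP-D3(BJ)/def2-SVP. From M06-2X/def2-TZVP to ωB97M-V/def2-TZVP this step's barrier goes from 54.1 kcal/mol to 51.8 kcal/mol: by -2.3 kcal/mol. Its class, 123 steps computed alike, has a median of -2.5 kcal/mol for that change, with eight of ten from -3.0 kcal/mol to -2.0 kcal/mol: this step lies inside that span. For a next step computed alike expect the barrier at ωB97M-V/def2-TZVP within 0.5 kcal/mol of its barrier at M06-2X/def2-TZVP plus the class's median: of the steps counted, eight of ten or more bear that out. Taken as it is, this step's barrier at M06-2X/def2-TZVP misses the one at ωB97M-V/def2-TZVP by 2.3 kcal/mol; once the median is added the distance is 0.2 kcal/mol (the sum: 51.6 kcal/mol): within the allowance. The 123 steps counted include this step.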